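`O=[N+]([O-])c1cccc([C@H:6]2[CH:7]=[CH:3][CH2:2][S@@:8](=O)[O:4]2)c1>>O=[N+]([O-])c1cccc(/[CH:6]=[CH:7]/[CH:3]=[CH2:2])c1.O=[S:8]=[O:4]`

`O=[S@@:8]1[CH2:2][CH:3]=[CH:7][C@H:6](C2CCC2)[O:4]1>>O=[S:8]=[O:4].C1CC(/[CH:6]=[CH:7]/[CH:3]=[CH2:2])C1`

The pair shown is made of two reactions of a single class: from left to right as drawn, a retro-hetero-Diels-Alder loss of sulfur dioxide from a sultine to a diene each time.

The 3-nitrophenyl member and the cyclobutyl member have the same ring on the left-hand side: six atoms in the order C6, C7, C3, C2, S8, O4, closed by the bond from O4 back to C6. In that ring C7 and C3 carry the double bond, C2 is a methylene, and S8 bears one further oxygen, doubly bonded, besides O4. The right-hand side of each reaction has two molecules where the left-hand side has one: sulfur dioxide, made of S8, O4 and that further oxygen, and an open-chain diene running C6, C7, C3, C2, with C2 as its methylene end. Two bonds are gone from the right-hand side: C2-S8 breaks and C6-O4 breaks. C7-C6 rises to a double bond, C2-C3 rises to a double bond, and O4-S8 rises to a double bond. C3-C7 drops to a single bond, and it is now the link in the middle of the diene.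

One group separates the two members, and it sits on C6, an atom whose bonds change, on both sides of the arrow. On the right-hand side C6 is the end of the diene opposite C2. In the 3-nitrophenyl member the group is a benzene ring joined to C6 by one ring carbon, with the nitro group two ring bonds away from that carbon. In the cyclobutyl member it is a four-membered carbon ring, joined to C6 by one of its carbons.

A difference of 1.0 kcal/mol or less is too close to call; above that, the lower reaction energy is the more negative or less positive one; neither the kind of energy nor the level changes: each number is an electronic reaction energy at B3LYP-D3(BJ)/def2-SVP; in the solvent model no structure is relaxed again: reactants and products stand as optimised in the gas phase; either member's reaction energy is a difference between the separate, relaxed molecules of the two sides: right-hand side less left-hand side.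

In the gas phase the 3-nitrophenyl member shows a reaction energy of 10.4 kcal/mol, the cyclobutyl member one of 14.5 kcal/mol: the 3-nitrophenyl member is lower in reaction energy by 4.1 kcal/mol.

The reaction energies in a conductor-like polarizable continuum model of toluene are 10.3 kcal/mol (the 3-nitrophenyl member) and 14.7 kcal/mol (the cyclobutyl member); the 3-nitrophenyl member's reaction energy is the lower of the two, by 4.4 kcal/mol.

Run the cyclobutyl member's reaction forwards and the 3-nitrophenyl member's backwards, on paper: the energy of that exchange is the cyclobutyl member's reaction energy less the 3-nitrophenyl member's.

The step from the gas phase to the conductor-like model of toluene changes the reaction energy of the 3-nitrophenyl member by -0.1 kcal/mol and that of the cyclobutyl member by +0.2 kcal/mol; the difference was +4.1 kcal/mol and becomes +4.4 kcal/mol: a change of 0.3 kcal/mol.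

From 221 reactions of this class 240 pairs were formed and counted: 0.2 kcal/mol is the median size of a difference's change, 0.3 kcal/mol that of a reaction energy's shift; in eight pairs out of ten the change is 0.4 kcal/mol or less; a lower member is named in the gas phase in 132 pairs; in the conductor-like model of toluene that member stays lower in 125, gives way in none, and the call is too close in 7; this pair was itself counted.

If the pair is a new one of this class, take the difference in the conductor-like model of toluene to be its value in the gas phase: within 0.4 kcal/mol of that value eight times out of ten; the ranking is kept in 125 of 132 ranked pairs; for a single reaction energy the median shift is 0.3 kcal/mol, above the difference's 0.2 kcal/mol yet under two times that; what is measured is the change of medium, not the error of the continuum model.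

Carried over unchanged, this pair's difference would be off by 0.3 kcal/mol, within the 0.4 kcal/mol allowed; the 3-nitrophenyl member stays the lower member, in the gas phase and in the conductor-like model of toluene.

How often such an estimate holds was counted on some computed cases of the class; for further cases it may hold less often.

A basis as small as def2-SVP describes oxidised sulfur poorly. The gas-phase reaction energies are better taken from ωB97M-V/def2-TZVP, which on the same geometries gives +5.5 kcal/mol for the 3-nitrophenyl member and +8.7 kcal/mol for the cyclobutyl member.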